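The question is this: for the step `N#Cc1ccc([N:3]=[N+:6]=[N-:1])cc1.N#C/[CH:5]=[CH:8]/C#N>>N#Cc1ccc([N:3]2[N:6]=[N:1][C@@H:8](C#N)[C@@H:5]2C#N)cc1`, in which partner A is `N#Cc1ccc([N:3]=[N+:6]=[N-:1])cc1`, which bears N1, N3 and N6, and partner B is `N#C/[CH:5]=[CH:8]/C#N`, which bears C5 and C8, which bonds change, how far have they come at the transition state, and how high is the barrier?

Partner A has the HOMO of partner A at -6.9 eV at B3LYP-D3(BJ)/def2-SVP and the LUMO of partner A at -2.1 eV at B3LYP-D3(BJ)/def2-SVP. Partner B has the HOMO of partner B at -8.5 eV at B3LYP-D3(BJ)/def2-SVP and the LUMO of partner B at -3.2 eV at B3LYP-D3(BJ)/def2-SVP. Which pairing of an occupied with an empty orbital lies closer in energy? The gap from the HOMO of partner A to the LUMO of partner B at B3LYP-D3(BJ)/def2-SVP, 3.7 eV, is smaller than the gap from the HOMO of partner B to the LUMO of partner A at B3LYP-D3(BJ)/def2-SVP, 6.4 eV.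

The step drawn here, read from left to right, is a 1,3-dipolar cycloaddition of an azide to an alkene.

Now the drawn structures. N3 carries the benzene ring, and the para position of that ring holds a cyano group. C5 and C8 each carry a cyano group. Two bonds form, N3-C5 and N1-C8. The product holds a five-membered ring. No bond breaks as drawn, C5-C8 drops to a single bond, and N3-N6 drops to a single bond. How far has each new bond come at the saddle point, and does one of them run ahead of the other?

In what comes next, charges are IAO charges and bond orders are Wiberg bond orders in the IAO basis, at B3LYP-D3(BJ)/def2-SVP. The optimised structure has N3-C5 at 2.03 Å and N1-C8 at 2.08 Å at the transition state. The new bonds carry a bond order of 0.39 for N3-C5 and a bond order of 0.41 for N1-C8. The two forming bonds have made 42% of their change in bond order on average, and this is a central transition state. What has become of the multiple bonds at this point? The same structure shows a bond order of 1.36 for C5-C8 at the transition state and a bond order of 1.38 for N3-N6. Along the path the bonds change in one stage, and along the path N1-C8 and N3-C5 change together. The calculation puts this at a synchronicity of 0.99 at the transition state.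

Which way has charge moved by then? Partner A has given up 0.05 e of charge at the transition state, and partner B has taken up 0.05 e of charge at the transition state.

For the energies, note that what follows is electronic energy at ωB97M-V/def2-TZVP on geometries from B3LYP-D3(BJ)/def2-SVP in the gas phase, with each barrier counted from the complex of the two partners, wherever nothing else is named. How high is the step? The calculation gives a 26.2 kcal/mol barrier in electronic energy above the complex of the two partners at ωB97M-V/def2-TZVP//B3LYP-D3(BJ)/def2-SVP in the gas phase. What does it cost to bend each partner into its shape at the saddle point? The electronic distortion energy of partner A at B3LYP-D3(BJ)/def2-SVP in the gas phase, 23.9 kcal/mol, is larger than that of partner B, 10.6 kcal/mol. Where does the step end? The path closes with a reaction energy that comes to -13.7 kcal/mol in electronic energy between the minima at the two ends of the path at ωB97M-V/def2-TZVP//B3LYP-D3(BJ)/def2-SVP in the gas phase.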